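`[CH2:2]=[CH:3][CH:5]=[O:9].CCO[CH:4]=[CH2:6]`

The bonds change within a ring of six atoms, C2, C3, C5, O9, C4 and C6, which closes when `[CH2:2]=[CH:3][CH:5]=[O:9]` meets `[CH2:6]=[CH:4]OCC`. Two bonds form: C2-C6 is a new bond between the two methylene ends, and O9-C4 is a new bond from the carbonyl oxygen to the carbon that bears the ethoxy group. In the same step C2-C3 drops to a single bond, C5-O9 drops to a single bond, C6-C4 drops to a single bond, and C3-C5 rises to a double bond. The result is `CCO[C@H]1CCC=CO1`, and the saddle point has the exo shape. How high does this one saddle point lie, and how does the answer depend on the kind of energy quoted and on the point from which the count starts?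

A convention comes before any value: barriers are counted from the separated molecules; unless something else is named they are given in electronic energy, in the gas phase, at ωB97M-V/def2-TZVP//B3LYP-D3(BJ)/def2-SVP. On that basis the calculation gives a barrier of 18.6 kcal/mol in electronic energy above the separated molecules at ωB97M-V/def2-TZVP//B3LYP-D3(BJ)/def2-SVP in the gas phase. This is the bare electronic energy, taken at fixed nuclei. Zero-point energy is the vibrational energy that a molecule keeps even in its lowest vibrational state. With it included, the same saddle point shows a barrier of 20.7 kcal/mol in electronic energy with zero-point energy above the separated molecules at ωB97M-V/def2-TZVP//B3LYP-D3(BJ)/def2-SVP in the gas phase. The thermal terms lead next to a barrier of 19.8 kcal/mol in enthalpy above the separated molecules at ωB97M-V/def2-TZVP//B3LYP-D3(BJ)/def2-SVP in the gas phase. The step to free energy follows, and the computed value is a barrier of 33.2 kcal/mol in free energy (harmonic, 1 atm) above the separated molecules at ωB97M-V/def2-TZVP//B3LYP-D3(BJ)/def2-SVP in the gas phase. What does another treatment of the low modes do to this value? It turns it into a barrier of 33.6 kcal/mol in free energy (low modes after Grimme, 1 atm) above the separated molecules at ωB97M-V/def2-TZVP//B3LYP-D3(BJ)/def2-SVP in the gas phase. The standard state is the remaining choice within the kind of energy, and at the other standard state the harmonic treatment yields a barrier of 31.3 kcal/mol in free energy (harmonic, 1 M) above the separated molecules at ωB97M-V/def2-TZVP//B3LYP-D3(BJ)/def2-SVP in the gas phase.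

The second question concerns the starting point of the count. From where else can the climb to this saddle point be counted? The optimised structures give a barrier of 19.2 kcal/mol in electronic energy above the complex of the two partners at ωB97M-V/def2-TZVP//B3LYP-D3(BJ)/def2-SVP in the gas phase. For the same zero the free energy comes out as a barrier of 24.0 kcal/mol in free energy (harmonic, 1 atm) above the complex of the two partners at ωB97M-V/def2-TZVP//B3LYP-D3(BJ)/def2-SVP in the gas phase. How far apart do the two zeros lie at the level of the geometries? There, counted from the complex of the two partners the barrier in electronic energy at B3LYP-D3(BJ)/def2-SVP in the gas phase is 3.3 kcal/mol higher than counted from the separated molecules. One caution: in a basis of this size each partner borrows the other's basis functions once the two are close, which lowers the complex and the transition state by a few kcal/mol against the separated molecules (basis-set superposition).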